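`c1(C(=O)NCC)c[c:7]([c:6](c(OCc2ccccc2)c1)[NH:5][C:4]([CH3:2])=[O:3])F`

The part that moves is the bond C4-N5, which ties the carbonyl carbon of an acetyl group to the nitrogen that hangs on a benzene ring, in this molecule: `c1(C(=O)NCC)c[c:7]([c:6](c(OCc2ccccc2)c1)[NH:5][C:4]([CH3:2])=[O:3])F`. The motion is a rotation around the carbon-nitrogen bond of an N-aryl amide. The atoms around that bond set the picture. C4 carries O3 and the methyl carbon C2, and N5 carries H5 and the ring carbon C6. Both ring neighbours of C6 are substituted: C7 bears a fluorine atom, and the carbon on the other side bears a benzyloxy group. Opposite C6 the ring carries an ethyl amide through its carbonyl carbon. The source of both energies and geometries is OrbMol v2 (a neural network potential).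

The drawing leaves several matters open. Which of C6 and H5 faces O3 at each end of the path? Which way do they lean when the turn is partly done? Does C4-N5 stretch on the way up, and does the nitrogen stay in the plane of its neighbours? Do C4-O3 and C4-C2 take part? Does the ring stay put about C6-N5, with its fluorine and benzyloxy flanks? What does the crossing cost, and do the ends differ in energy?

Begin with the ends. C6 and H5 trade places: C6 is on the side of O3 in the form it leaves, H5 in the form it reaches. The torsions trace the turn. The torsion angle O3-C4-N5-H5 passes from about 165° in the form it leaves to 54° in the transition structure and to about 5° in the form it reaches. The dihedral angle O3-C4-N5-C6 reads -73° in the transition structure, against about 0° in the form it leaves and about -175° in the form it reaches. At the transition state C6 and H5 straddle the carbonyl plane and lean toward O3. Now the bonds. C4-N5 measures 1.46 Å in the transition state, against 1.37 Å in the form it leaves and 1.38 Å in the form it reaches. The nitrogen centre comes next. The angle sum at N5 moves from 359° through about 340° at the saddle to 360°. The acetyl group completes the count. At the saddle point C4-O3 reads 1.20 Å; it is 1.21 Å in the form it leaves and 1.21 Å in the form it reaches. At the saddle point C4-C2 reads 1.50 Å; it is 1.51 Å in the form it leaves and 1.51 Å in the form it reaches. The ring answers last. The departure from flat about C6-N5 reads about 30° at the saddle, against about 60° in the form it leaves and about 55° in the form it reaches. A turn about C6-N5 comes with the motion.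

Energies finish the answer. The scale is gas-phase electronic energy, from the starting form, unless said otherwise. The path crosses a barrier of 11.3 kcal/mol in electronic energy. The path started from a single initial conformer. The same crossing stands at 11.6 kcal/mol as the free energy of activation at 298 K (low modes treated after Grimme). The potential approximates ωB97M-V in def2-TZVPD. End minus start is 0.9 kcal/mol in electronic energy, too little to call one the lower. In free energy at 298 K the end lies at 0.9 kcal/mol against the start. Only one of the two ways over the top was followed.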